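Look at the two sulfines as drawn, `C/[C:3](=[S+:1]\[O-:9])c1cccc(C(F)(F)F)c1` and `C/[C:3](=[S+:1]\[O-:9])C1CCCC1`, with their partner `[CH:8]#[C:4]C(F)(F)F`. What sits on the reacting atoms? C3 carries a methyl group and the group that varies, and S1 joins C3 to O9. In the alkyne, C4 bears the trifluoromethyl group and C8 bears a hydrogen. Which bonds must form? Read it off the labelled step: `C/[C:3](c1cccc(C(F)(F)F)c1)=[S+:1]\[O-:9].FC(F)(F)[C:4]#[CH:8]>>C[C@:3]1(c2cccc(C(F)(F)F)c2)[S:1][O:9][C:4](C(F)(F)F)=[CH:8]1`. C3-C8 forms and O9-C4 forms. C3-S1 drops to a single bond. C8-C4, a triple bond as drawn, is a double bond in the product.

What is changed between the two reactions? Only the group on C3: a 3-(trifluoromethyl)phenyl group in one member, a cyclopentyl group in the other. You will notice that it stands directly on an atom that gains a bond.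

What might you make of that from the structures alone? The forecaster pictured C3 as the nucleophilic carbon attacking C8 of an electron-poor alkyne. The forecaster thought that a cyclopentyl group would push electrons weakly toward C3 and make it a better nucleophile. It reasoned that this group would bring no conjugation to lose as C3 rehybridized. The 3-(trifluoromethyl)phenyl group was thought to do the opposite on both counts. The forecaster expected its ring to give up conjugation with the carbon-sulfur double bond as C3 pyramidalized. The forecaster argued that the trifluoromethyl group on that ring would draw electron density out of C3. The forecaster concluded that the cyclopentyl member should have the lower barrier by a margin it fixed in advance.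

Unless something else is named, an energy here is an electronic energy at ωB97M-V/def2-TZVP on geometries from B3LYP-D3(BJ)/def2-SVP in the gas phase, and a barrier is counted from the separated molecules. The blind forecast that the cyclopentyl member would have the lower barrier does not hold: the barrier in electronic energy above the separated molecules at ωB97M-V/def2-TZVP//B3LYP-D3(BJ)/def2-SVP in the gas phase for the cyclopentyl member, 21.2 kcal/mol, is higher than that for the 3-(trifluoromethyl)phenyl member, 19.5 kcal/mol. As for the size of the gap, the blind forecast of 2.5 kcal/mol for the gap by which the cyclopentyl member would lie below the other, both barriers taken in electronic energy above the separated molecules at ωB97M-V/def2-TZVP//B3LYP-D3(BJ)/def2-SVP in the gas phase, came out 4.2 kcal/mol too large. In the calculation, with the cyclopentyl group on C3 exchanged for the 3-(trifluoromethyl)phenyl group, the barrier in electronic energy above the separated molecules at ωB97M-V/def2-TZVP//B3LYP-D3(BJ)/def2-SVP in the gas phase of the 3-(trifluoromethyl)phenyl member lies 1.7 kcal/mol below that of the cyclopentyl member.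

Now take the transition states, one bond at a time. The changed group stands on C3. The bond to ask about next is C3-C8. The optimised structures have lengths of 2.25 Å for C3-C8 and 2.08 Å for O9-C4 at the transition state of the 3-(trifluoromethyl)phenyl member, and lengths of 2.25 Å for C3-C8 and 2.14 Å for O9-C4 at the transition state of the cyclopentyl member. Then comes the other forming bond, where O9-C4 at the transition state of the 3-(trifluoromethyl)phenyl member, 2.08 Å, is shorter than that bond at the transition state of the cyclopentyl member, 2.14 Å.

How do you judge the progress of the bonds? Here, by bond order is meant the Wiberg bond order in the IAO basis, at B3LYP-D3(BJ)/def2-SVP. On that measure, the two members are about the same in the C3-C8 distance, the mean share of their change in bond order that the two forming bonds have made and the synchronicity, all at the transition state. Along the path, the transition state is early in both members.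

Where does the step end for each member? The computed end points say that the reaction energy in electronic energy between the separate, relaxed molecules of the two sides at ωB97M-V/def2-TZVP//B3LYP-D3(BJ)/def2-SVP in the gas phase for the 3-(trifluoromethyl)phenyl member, -52.1 kcal/mol, is higher than that for the cyclopentyl member, -54.9 kcal/mol.

One comparison remains for you to weigh: the barrier in electronic energy above the separated molecules at B3LYP-D3(BJ)/def2-SVP in the gas phase for the cyclopentyl member, 11.6 kcal/mol, and that for the 3-(trifluoromethyl)phenyl member, 10.7 kcal/mol, are about the same.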